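For `Fc1ccccc1[C:1]#[N+:2][S-:7].CC[C:9]#[CH:3]>>CC[c:9]1[s:7][n:2][c:1](-c2ccccc2F)[cH:3]1`, what does the barrier come to in two kinds of calculation, and what do I allow for on a next step of the same class?

Two bonds have to be made, C1-C3 and S7-C9, and none of the drawn bonds breaks outright; what has to give way is bond order in C1-N2 and C3-C9, each drawn as a triple bond on the left. As drawn, from left to right, this step is a 1,3-dipolar cycloaddition of a nitrile sulfide to an alkyne.

Take the left side one molecule at a time. One molecule, `Fc1ccccc1[C:1]#[N+:2][S-:7]`, holds a chain of three atoms: C1, N2 and S7. C1 is triply bonded to N2, N2 carries a formal plus charge, and S7, the terminal atom, carries a formal minus charge. C1 also bears a benzene ring, and that ring has a fluorine on the carbon next to the one joined to C1. The other molecule, `[CH:3]#[C:9]CC`, is a terminal alkyne. C3 is its end carbon and bears one hydrogen; C9 is its inner carbon and bears an ethyl group.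

The drawing fixes the pairing: C1, the carbon end of the chain, bonds to C3, the alkyne carbon with the hydrogen, and S7, the sulfur end, bonds to C9, the alkyne carbon with the ethyl group. The nitrogen-sulfur bond of the chain stays in place. What is new in `CC[c:9]1[cH:3][c:1](-c2ccccc2F)[n:2][s:7]1` is a five-membered ring of S7, N2, C1, C3 and C9, and the formal charges are gone. In that ring C1 keeps the fluorinated benzene ring, C3 keeps its hydrogen, and C9 holds S7 along with the ethyl group.

Counted from the separated molecules: electronic energies, gas phase, geometries from B3LYP-D3(BJ)/def2-SVP throughout. This step's barrier is 14.5 kcal/mol at B3LYP/def2-SVP and 7.5 kcal/mol at B3LYP-D3(BJ)/def2-SVP: it moves by -7.0 kcal/mol. The class's own record, 298 steps computed alike: a median move of -8.1 kcal/mol, eight of ten from -10.0 kcal/mol to -6.1 kcal/mol: this step lies inside that span. In eight of ten or more of these steps the class's median, added to the barrier at B3LYP/def2-SVP, gave the barrier at B3LYP-D3(BJ)/def2-SVP to within 2.0 kcal/mol: on a next step of the class computed alike allow for that much. On this step itself 14.5 kcal/mol with the median added gives 6.4 kcal/mol, 1.1 kcal/mol from the 7.5 kcal/mol at B3LYP-D3(BJ)/def2-SVP: within that allowance.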